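The bonds that have to be broken in `COC(OC)[C:7]1=[C:1](C)[CH2:4][S:5](=O)(=O)[CH2:9]1>>COC(OC)[C:7]([C:1](C)=[CH2:4])=[CH2:9].O=[S:5]=O` are C4-S5 and C9-S5, and no bond forms between atoms that were apart. As drawn, from left to right, this step is a cheletropic loss of sulfur dioxide from a 3-sulfolene to a diene. The reactant `COC(OC)[C:7]1=[C:1](C)[CH2:4][S:5](=O)(=O)[CH2:9]1` is a five-membered ring of S5, C4, C1, C7 and C9, with C1-C7 as its one carbon-carbon double bond. S5 carries two oxygen atoms, each drawn with a double bond, and its two ring neighbours are the methylene carbons C4 and C9. C4 is attached to C1, and C9 is attached to C7. C1 bears a methyl group. C7 bears a dimethoxymethyl group, a carbon with one hydrogen and two methoxy groups. As S5 departs with its two oxygen atoms, C4-C1 rises to a double bond, C7-C9 rises to a double bond and C1-C7 drops to a single bond. The products are the open-chain diene `[CH2:4]=[C:1](C)[C:7](=[CH2:9])C(OC)OC`, with C4 and C9 as methylene ends free of sulfur, and sulfur dioxide `O=[S:5]=O`, with S5 now bonded to its two oxygen atoms alone. One level throughout, B3LYP-D3(BJ)/def2-SVP, gas phase, geometries and harmonic frequencies included; in this class one molecule passes through the saddle point; each barrier is taken from the reactant at its lowest located minimum. To the electronic barrier is added the change in zero-point energy, the energy that a molecule's vibrations keep even at absolute zero. This step's barrier: 19.6 kcal/mol in electronic energy, 17.7 kcal/mol with zero-point energy; the correction is -1.9 kcal/mol. Among 488 steps of this class the correction runs from -2.2 kcal/mol to -1.7 kcal/mol in four cases of five, with -2.0 kcal/mol as its median; the step told here lies inside that range. With only the electronic barrier of a further step in hand: take off 2.0 kcal/mol, keep 0.3 kcal/mol as margin; at least four of five counted steps lay inside. The rule's answer for this step is 17.6 kcal/mol, the calculated barrier 17.7 kcal/mol; they part by 0.1 kcal/mol: inside the margin. This step's electronic barrier is better taken from ωB97M-V/def2-TZVP, which on the same geometries gives 34.1 kcal/mol.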